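`C[C:3](=[O:4])[O:6][C:5](C)(c1ccccc1)[CH3:7]>>C[C:3]([OH:4])=[O:6].C[C:5](c1ccccc1)=[CH2:7]`

`C[C:3](=[O:4])[O:6][C:5](C)(c1ccc([N+](=O)[O-])cc1)[CH3:7]>>C[C:3]([OH:4])=[O:6].C[C:5](c1ccc([N+](=O)[O-])cc1)=[CH2:7]`

Each of the two reactions drawn here, read from left to right, is an ester pyrolysis (syn elimination of an acid from a carboxylic or carbonic ester).

The single change between the two structures is one substituent on the aromatic ring: the phenyl member has a hydrogen on the ring carbon para to the carbon bonded to C5, and the 4-nitrophenyl member has a nitro group on that ring carbon. Each reactant is an acetate ester of a tertiary alcohol. The acetyl carbon C3 bears a methyl group, the carbonyl oxygen O4 and the ester oxygen O6; O6 links C3 to C5. C5 carries the aromatic ring and two methyl groups, and one of these methyl groups is C7, with H7 as one of its hydrogens. In both members the same atoms react. The H7-O4 bond forms, the H7-C7 bond breaks and the C5-O6 bond breaks. C7-C5 rises to a double bond, O6-C3 rises to a double bond and C3-O4 drops to a single bond. The reacting atoms O4, C3, O6, C5, C7 and H7 form a ring of six atoms at the transition state. The changed group stands on no reacting atom and on no neighbour of one: the aromatic ring is bonded directly to C5, and the nitro group sits three ring bonds away from that point of attachment. The products are acetic acid, with the former H7 on O4, and an alkene with a double bond between C5 and C7, which keeps the methyl group and the aromatic ring on C5; in the 4-nitrophenyl member that ring carries the nitro group.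

A gap is called only where it is larger than 1.0 kcal/mol; both members' barriers are counted from the reactant at its lowest located minimum; every barrier below is an electronic energy in the gas phase; the energies at both levels rest on the geometries optimised at B3LYP-D3(BJ)/def2-SVP. For the phenyl member the barrier at B3LYP-D3(BJ)/def2-SVP is 37.9 kcal/mol, for the 4-nitrophenyl member it is 39.6 kcal/mol, a gap of 1.7 kcal/mol with the phenyl member as the lower. The phenyl member comes to a barrier of 44.3 kcal/mol at ωB97M-V/def2-TZVP, the 4-nitrophenyl member to one of 46.0 kcal/mol; the phenyl member's is the lower by 1.7 kcal/mol. Going from B3LYP-D3(BJ)/def2-SVP to ωB97M-V/def2-TZVP, the barrier of the phenyl member moves by +6.4 kcal/mol, that of the 4-nitrophenyl member by +6.4 kcal/mol: taken as the 4-nitrophenyl member's barrier less the phenyl member's, the gap is +1.7 kcal/mol before the change and after, the same to the tenth. Across 193 counted pairs of 208 reactions in this class, a barrier's move has a median size of 5.0 kcal/mol, a gap's move one of 0.6 kcal/mol, and eight of ten gaps move by no more than 1.2 kcal/mol; 137 of the pairs have a gap that is called at B3LYP-D3(BJ)/def2-SVP: at ωB97M-V/def2-TZVP the order is kept in 124 of these, turned round in none and too close to call in 13; the class's count takes in this pair too. With a further pair of the class in view, carry the gap over from B3LYP-D3(BJ)/def2-SVP to ωB97M-V/def2-TZVP unchanged and allow 1.2 kcal/mol, which covers eight cases of ten; a barrier by itself moves by 5.0 kcal/mol in the median, at least twice as far as a gap (0.6 kcal/mol); the 1.2 kcal/mol comes from the spread of the gaps' moves and says nothing of the error of either level. The gap of this pair moves by 0.0 kcal/mol, which lies within the 1.2 kcal/mol that covers eight cases of ten; the phenyl member has the lower barrier at B3LYP-D3(BJ)/def2-SVP and at ωB97M-V/def2-TZVP alike: the order holds.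

How often such an estimate holds was counted on some computed cases of the class; for further cases it may hold less often.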